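The reaction as drawn for the propyl case is `CC[N:3]=[N+:8]=[N-:7].CCCC[C:5]#[CH:6]>>CCCC[c:5]1[n:3](CC)[n:8][n:7][cH:6]1`. On one side stands the azide `CC[N:3]=[N+:8]=[N-:7]`, the same molecule in all seven members: its N3 carries an ethyl group, N8 carries the formal positive charge and N7 the formal negative charge. On the other side stands a terminal alkyne, here `[CH:6]#[C:5]CCCC`, in which C6 bears hydrogen and C5 bears a methylene group. In every member two bonds form, N3-C5 and N7-C6, and no atom leaves either partner. The product ring holds five atoms: N3, N8, N7, C6 and C5. The drawing puts the ethyl group on N3 and the side chain on C5, on neighbouring atoms of that ring.

What varies sits one methylene away from C5, so that no varied atom is bonded directly to a reacting atom. The members fall into groups by the atom that joins the varied part to this methylene. In the propyl and acetoxymethyl members it is a saturated carbon: the propyl group is a plain chain, and the acetoxymethyl group is a further methylene that carries the oxygen of an acetate. In the ethoxycarbonyl member it is a carbonyl carbon. In the methoxycarbonyloxy member it is an oxygen, as `C#CCOC(=O)OC` shows. The remaining three members attach through a ring carbon. The 3-pyridyl group is a six-membered ring with one nitrogen, the oxazol-2-yl group is joined through the carbon between the ring oxygen and the ring nitrogen, and the 1,3-dioxolan-2-yl group is joined through the saturated carbon between two oxygens.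

The drawings leave three matters open. How high is the barrier in each member, how far have the new bonds come at the saddle point, and what else varies along with the barrier?

For the energies, what follows is electronic energy at ωB97M-V/def2-TZVP on geometries from B3LYP-D3(BJ)/def2-SVP in the gas phase wherever nothing else is named, with each barrier counted from the separated molecules. The lowest barriers in electronic energy above the separated molecules at ωB97M-V/def2-TZVP//B3LYP-D3(BJ)/def2-SVP in the gas phase in the series are about the same: 16.6 kcal/mol for the 3-pyridyl member, 16.9 kcal/mol for the methoxycarbonyloxy member, 17.0 kcal/mol for the ethoxycarbonyl member and 17.0 kcal/mol for the oxazol-2-yl member. The ring with two oxygens comes next, with a barrier for the 1,3-dioxolan-2-yl member of 18.5 kcal/mol in electronic energy above the separated molecules at ωB97M-V/def2-TZVP//B3LYP-D3(BJ)/def2-SVP in the gas phase. The calculation then places a barrier for the acetoxymethyl member of 19.1 kcal/mol in electronic energy above the separated molecules at ωB97M-V/def2-TZVP//B3LYP-D3(BJ)/def2-SVP in the gas phase. The plain chain carries a barrier for the propyl member of 19.8 kcal/mol in electronic energy above the separated molecules at ωB97M-V/def2-TZVP//B3LYP-D3(BJ)/def2-SVP in the gas phase. All seven values span a range of 3.2 kcal/mol between the lowest and the highest value of the barrier in electronic energy above the separated molecules at ωB97M-V/def2-TZVP//B3LYP-D3(BJ)/def2-SVP in the gas phase in the series.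

Now the saddle point itself. By bond order is meant the Wiberg bond order in the IAO basis, at B3LYP-D3(BJ)/def2-SVP. The transition state is early in all seven members. As for progress, the two forming bonds have made 22% of their change in bond order on average at the transition state of the propyl member, and the two forming bonds have made 21% of their change in bond order on average at the transition state of the 1,3-dioxolan-2-yl member.

Which of the two new bonds has come further in a given member? The methoxycarbonyloxy member has lengths of 2.19 Å for N3-C5 and 2.16 Å for N7-C6 at the transition state of the methoxycarbonyloxy member, with a synchronicity of 0.98 at the transition state of the methoxycarbonyloxy member. The acetoxymethyl member has lengths of 2.24 Å for N3-C5 and 2.10 Å for N7-C6 at the transition state of the acetoxymethyl member, with a synchronicity of 0.91 at the transition state of the acetoxymethyl member. In terms of bond order, at the transition state of the acetoxymethyl member, N7-C6 and N3-C5 are about equally far along.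

The next quantity is the reaction energy, taken group by group. The two members joined through a saturated carbon have a reaction energy of -75.0 kcal/mol in electronic energy between the separate, relaxed molecules of the two sides at ωB97M-V/def2-TZVP//B3LYP-D3(BJ)/def2-SVP in the gas phase for the propyl member and a reaction energy of -76.9 kcal/mol in electronic energy between the separate, relaxed molecules of the two sides at ωB97M-V/def2-TZVP//B3LYP-D3(BJ)/def2-SVP in the gas phase for the acetoxymethyl member. The members joined through a carbonyl carbon and through oxygen have a reaction energy of -77.7 kcal/mol in electronic energy between the separate, relaxed molecules of the two sides at ωB97M-V/def2-TZVP//B3LYP-D3(BJ)/def2-SVP in the gas phase for the ethoxycarbonyl member and a reaction energy of -78.2 kcal/mol in electronic energy between the separate, relaxed molecules of the two sides at ωB97M-V/def2-TZVP//B3LYP-D3(BJ)/def2-SVP in the gas phase for the methoxycarbonyloxy member. The three ring members have a reaction energy of -77.9 kcal/mol in electronic energy between the separate, relaxed molecules of the two sides at ωB97M-V/def2-TZVP//B3LYP-D3(BJ)/def2-SVP in the gas phase for the 3-pyridyl member, a reaction energy of -78.3 kcal/mol in electronic energy between the separate, relaxed molecules of the two sides at ωB97M-V/def2-TZVP//B3LYP-D3(BJ)/def2-SVP in the gas phase for the 1,3-dioxolan-2-yl member and a reaction energy of -78.1 kcal/mol in electronic energy between the separate, relaxed molecules of the two sides at ωB97M-V/def2-TZVP//B3LYP-D3(BJ)/def2-SVP in the gas phase for the oxazol-2-yl member.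

Does the reaction energy go along with the barrier here?

Among the seven members, in every pair that differs in both, the lower barrier in electronic energy above the separated molecules at ωB97M-V/def2-TZVP//B3LYP-D3(BJ)/def2-SVP in the gas phase goes with the lower reaction energy between the separate, relaxed molecules of the two sides; in six further pairs the barrier differs though the reaction energy does not.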